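What the forecaster could see was a drawing: the two reactants, the two products, the bonds that change, the level and the medium. What it could not see was any energy or any length from a calculation. The drawing is this:

`c1cc(ccc1)[C@@H](c1cc(c([C@@]([O-:8])([NH+:1]2CCCC2)OC)c([nH]1)=O)O)OC(=O)CC(C)C.[nH:7]1cccc[c:2]1=[O:10]>>CO[C@@](c1c(cc([nH]c1=O)[C@@H](OC(=O)CC(C)C)c1ccccc1)O)([N:1]1CCCC1)[OH:8].c1c[c:2]([n:7]cc1)[OH:10]`

On the left, one carbon carries a methoxy group, O8 with a negative charge, and the pyrrolidine nitrogen N1 with a positive charge and the hydrogen H1. Next to this substrate lies the pyridone, with H7 on its ring nitrogen N7 and O10 on C2. On the right, the former H7 is bonded to O8 and the former H1 to O10, and neither N1 nor N7 carries a hydrogen. Two bonds form, O8-H7 and H1-O10, and two break, N1-H1 and N7-H7. O10-C2 is drawn double on the left and single on the right.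

As drawn, the step is a proton relay via 2-pyridone that turns a zwitterionic tetrahedral adduct into the neutral one.

The forecaster reasoned that separated charge on so small a unit would be very costly in the gas phase. It expected neutralising that charge to release a great deal of energy. The forecaster thought strong charge-assisted contacts in the reactant would stretch N7-H7 and bring the heavy atoms close, so little reorganisation should remain. The forecaster guessed a figure for the barrier from these points. The forecaster reasoned that O8 would be the strongest base present and that the pyridone would be a decent acid. It expected H7 to be mostly on O8 at the saddle point, with O8-H7 only moderately stretched beyond a normal hydroxyl bond. The forecaster pictured increased negative charge on O10, and that charge should then pull H1 off N1. H1 should sit nearer N1 or roughly central, with the forming H1-O10 staying long.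

Now the calculation. The origin of both energies and geometries is OrbMol v2, which is a neural network potential. The measure is gas-phase electronic energy, from the reactant-side minimum; in that minimum the molecules form one complex.

The height of the step comes first. This step has a 9.2 kcal/mol barrier. The blind guess of 3.0 kcal/mol for the barrier came out 6.2 kcal/mol too low. A single conformer and arrangement of the partners was followed, and a lower one may exist.

The next thing to look at is the proton H7. The Wiberg bond orders were taken from GFN2-xTB. On its new oxygen the calculation gives O8-H7 of length 0.99 Å at the product end and O8-H7 measuring 1.03 Å at the saddle. The forecast of 1.15 Å for O8-H7 turned out 0.12 Å too long.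

On the pyridone nitrogen, the optimised structures give N7-H7 measuring 1.04 Å at the path's reactant end and N7-H7 measuring 1.61 Å at the transition state. For this proton the two bond orders are an O8-H7 bond order of 0.71 and an N7-H7 bond order of 0.15.

The other proton is H1. On the pyrrolidine nitrogen the computed structures show N1-H1 at 1.03 Å in the path's first minimum and N1-H1 measuring 1.19 Å in the transition structure, along with an N1-H1 bond order of 0.55. N7-H7 at the saddle, 1.61 Å, is longer than N1-H1, 1.19 Å.

In the pyridone ring, the carbon and oxygen of the drawn carbonyl show an O10-C2 bond order of 1.34 at the saddle. Beside it stands an H1-O10 bond order of 0.33.

What remains is the distance from H1 to the pyridone oxygen. Here the calculation places H1-O10 measuring 1.00 Å at the end of the path and H1-O10 measuring 1.33 Å at the transition state. The guess of 1.40 Å for H1-O10 came out 0.07 Å too long. The potential was built to copy ωB97M-V/def2-TZVPD. To match DFT on like steps, the energy of the saddle point was lowered by three tenths of a kcal/mol. Electronic energies hold no zero-point energy, while a hydrogen moves in this step. Not drawn is a hydrogen bond at all three points, from a hydroxyl hydrogen of the substrate to O8.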